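Faced with `CCOC[C:8](COCC)=[O+:6][O-:3].[OH2:7]>>CCOC[C:8](COCC)([O:6][OH:3])[OH:7]`, the forecaster thought of an electrophilic carbon C8 and a basic terminal oxygen O3. It reasoned that the oxygen O7 would attack C8 and that H7 would migrate onto O3.

As drawn, from left to right, this step is a gas-phase addition of the O-H bond of a single water or alcohol molecule across a carbonyl oxide.

Partner A is `CCOC[C:8](COCC)=[O+:6][O-:3]`, which bears O3, O6 and C8, and partner B is `[OH2:7]`, which bears O7 and H7.

Which bonds must change? On the left, C8 bears two ethoxymethyl groups and a double bond to O6, and O6 carries O3. O6 has a formal positive charge and O3 a formal negative one. On the right, C8 holds O7 as a hydroxyl group, and a hydroperoxide group ending in H7 stands on the same carbon. So C8-O7 forms, O3-H7 forms and O7-H7 breaks, while C8-O6 drops to a single bond.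

How high should the barrier be? The forecaster reasoned that the two ethoxymethyl groups would donate a little electron density through the carbon skeleton, a premise that is probably mistaken, since such groups are inductively electron-withdrawing. It argued that they would also stand in the way of an incoming oxygen. On that premise, both effects should make C8 a less eager electrophile than the carbon of the unsubstituted parent. The barrier should then lie noticeably above that of the parent case. The forecaster thought that the ether oxygens might offset part of this. They could accept a weak contact from the incoming molecule in the complex and at the transition state.

What should the transition state look like? The forecaster expected C8-O7 to be still long there, because attack on a disubstituted carbon should be difficult. It pictured that carbon as only beginning to pyramidalise. It expected the proton transfer to trail the carbon-oxygen bond, with the original oxygen-hydrogen bond stretched and unbroken. The forecaster judged the forming carbon-oxygen bond to be roughly midway between its reactant separation and its final length. It assumed the proton to be partly transferred at that point. It concluded that the transition state would be central.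

The height of the barrier can now be settled, once its terms are fixed: unless something else is named, an energy here is an enthalpy at ωB97M-V/def2-TZVP on geometries from B3LYP-D3(BJ)/def2-SVP in the gas phase, and a barrier is counted from the complex of the two partners. For this step the calculation arrives at a barrier of 5.5 kcal/mol in enthalpy above the complex of the two partners at ωB97M-V/def2-TZVP//B3LYP-D3(BJ)/def2-SVP in the gas phase. The blind forecast of 19.0 kcal/mol for the barrier in enthalpy above the complex of the two partners at ωB97M-V/def2-TZVP//B3LYP-D3(BJ)/def2-SVP in the gas phase lies 13.5 kcal/mol over the calculated value.

What does reaching that point cost each partner? The electronic distortion energy of partner A at B3LYP-D3(BJ)/def2-SVP in the gas phase, 17.2 kcal/mol, is larger than that of partner B, 2.5 kcal/mol. The two distorted partners meet with an electronic interaction energy of -29.6 kcal/mol between the two distorted partners at the transition state at B3LYP-D3(BJ)/def2-SVP in the gas phase. For the step as a whole, the computed result is a reaction energy of -36.7 kcal/mol in enthalpy between the minima at the two ends of the path at ωB97M-V/def2-TZVP//B3LYP-D3(BJ)/def2-SVP in the gas phase.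

Next comes the geometry of the saddle point, beginning with the bond from O7 to the carbon. The optimised structure has C8-O7 measuring 2.03 Å at the transition state. The forecast of 1.95 Å for C8-O7 is 0.08 Å shorter than the calculated value and counts as a hit. The finished bond appears as C8-O7 measuring 1.40 Å at the product end of the path.

Turning to the hydrogen and its new partner, the optimised structure has O3-H7 measuring 1.61 Å at the transition state. The forecast of 1.35 Å for O3-H7 is 0.26 Å shorter than the calculated value. The finished bond appears as O3-H7 measuring 0.98 Å at the product end of the path. The bond that H7 leaves starts out as O7-H7 measuring 0.99 Å at the reactant end of the path and stands as O7-H7 measuring 1.03 Å at the transition state.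

How far has each bond come at the saddle point? By bond order is meant the Wiberg bond order in the IAO basis, by charge the IAO charge, at B3LYP-D3(BJ)/def2-SVP. The three bonds that form or break stand at a C8-O7 bond order of 0.30 at the transition state, an O3-H7 bond order of 0.20 and an O7-H7 bond order of 0.68. Beside them the drawn double bond shows a C8-O6 bond order of 1.38. C8-O7 has covered 29% of the way to its product bond order. O3-H7 has covered 13% of the way to its product bond order, and O7-H7 has covered 13% of the way to its product bond order. Along the path the bonds change in one stage, and along the path O3-H7 and O7-H7 change together. On average the three forming and breaking bonds stand at 19% of their change in bond order at the transition state. The blind forecast that the transition state would be central does not hold: the transition state is early.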